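In `[H]/[N:2]=[CH:6]/O.C=[C:4]=[CH:9][CH2:5]N>>C=[C:4](/[CH:9]=[CH:5]\N)[CH:6](O)[NH2:2]`, C6 of the left-hand molecule carries a hydroxyl group and one hydrogen and is doubly bonded to N2, and N2 carries one hydrogen of its own. In the other molecule C4 is the middle carbon of two cumulated double bonds: one runs to a terminal methylene carbon, the other to C9. C9 carries one hydrogen and is singly bonded to C5. C5 carries an amino group, the named hydrogen H5 and one further hydrogen.

A class means here the same pattern of bonds that form, break or change their order, between the same elements; its members are steps of two public data sets, computed anew.

Which bonds change? C6-C4 forms and joins the two molecules. H5 passes from carbon to nitrogen: C5-H5 breaks and N2-H5 forms. Three further bonds change their order: C4-C9 drops to a single bond, C9-C5 rises to a double bond, and C6-N2 drops to a single bond. At the saddle point the reacting atoms form a ring of six atoms: C6, C4, C9, C5, H5 and N2.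

What stays as it is? The hydroxyl group on C6, the amino group on C5 and the double bond from C4 to the methylene end are drawn alike on both sides of the reaction.

What is new in the product? It is one open chain with a branch at C4. C6 is now a saturated carbon that bears the hydroxyl group, one hydrogen and an amino group whose nitrogen is N2, and it hangs on C4. C5 now bears the amino group and one hydrogen on a carbon-carbon double bond.

Counted from the separated molecules: electronic energies, gas phase, geometries from B3LYP-D3(BJ)/def2-SVP throughout. -7.1 kcal/mol: by so much this step's barrier moves from B3LYP/def2-SVP, 31.5 kcal/mol, to B3LYP-D3(BJ)/def2-SVP, 24.4 kcal/mol. In its class, 52 steps computed alike, the same change comes to -6.9 kcal/mol in the median and to between -8.7 kcal/mol and -5.7 kcal/mol in eight of ten: this step lies inside that span. Add the class's median to a barrier at B3LYP/def2-SVP: in eight of ten or more of these steps the sum lay within 1.8 kcal/mol of the barrier at B3LYP-D3(BJ)/def2-SVP; on a next step of the class allow for as much. This step's own sum, 24.6 kcal/mol, misses its barrier at B3LYP-D3(BJ)/def2-SVP by 0.2 kcal/mol: within the allowance; with nothing added the two barriers lie 7.1 kcal/mol apart; this step is one of the 52 steps counted.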